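`c1ccc([C:5]([CH:4]=[C:9]=[O:1])=[O:3])cc1.[CH:10]#[CH:2]`

A phenyl group stands on C5 of `[O:1]=[C:9]=[CH:4][C:5](=[O:3])c1ccccc1`, and C5 also carries the carbonyl oxygen O3. C5 is joined to C4, which bears one hydrogen and is double-bonded to the ketene carbon C9, and C9 ends in the oxygen O1. In `[CH:10]#[CH:2]` the carbons C2 and C10 carry one hydrogen each and no other group. The change as drawn is `c1ccc([C:5]([CH:4]=[C:9]=[O:1])=[O:3])cc1.[CH:10]#[CH:2]>>c1ccc(-[c:5]2[cH:4][c:9](=[O:1])[cH:2][cH:10][o:3]2)cc1`.

As drawn, from left to right, this step is a [4+2] cycloaddition of an alpha-oxoketene with an alkyne to a 4H-pyran-4-one.

Which bonds have to be made? As drawn, O3-C10 forms and C9-C2 forms. The ring of the product has six members, five carbons and one oxygen.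

What might one suppose from this alone? The forecaster reasoned that acetylene has no substituents to help, so the barrier should not be low. It thought such a ketene should react without special activation. The forecaster argued that pi bonds would be traded for a new carbon-carbon bond and a new carbon-oxygen bond. It expected the conjugated ring to bring extra stabilisation, and it concluded that the reaction should release a great deal of energy.

A number means little until its terms are known, so which energy is meant, and counted from where? The level is ωB97M-V/def2-TZVP//B3LYP-D3(BJ)/def2-SVP in the gas phase and the energies are given in electronic energy, unless something else is named; a barrier is counted from the separated molecules.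

How high is the saddle point on that scale? The calculation gives a barrier in electronic energy above the separated molecules at ωB97M-V/def2-TZVP//B3LYP-D3(BJ)/def2-SVP in the gas phase that comes to 22.7 kcal/mol. The blind forecast of 22.0 kcal/mol for the barrier in electronic energy above the separated molecules at ωB97M-V/def2-TZVP//B3LYP-D3(BJ)/def2-SVP in the gas phase came out 0.7 kcal/mol too low, which counts as a hit.

Is a bare electronic energy enough to go on? With the zero-point energy included, the saddle point shows a barrier in electronic energy with zero-point energy above the separated molecules at ωB97M-V/def2-TZVP//B3LYP-D3(BJ)/def2-SVP in the gas phase that comes to 23.9 kcal/mol. The next kind of energy brings a barrier in enthalpy above the separated molecules at ωB97M-V/def2-TZVP//B3LYP-D3(BJ)/def2-SVP in the gas phase that comes to 23.0 kcal/mol.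

What enters a rate is the difference between the transition state and the reactants at a chosen standard state, with entropy counted in. What does this kind of energy say here? Its first form is a barrier in free energy (harmonic, 1 atm) above the separated molecules at ωB97M-V/def2-TZVP//B3LYP-D3(BJ)/def2-SVP in the gas phase that comes to 34.3 kcal/mol. Going from electronic energy to free energy (harmonic, 1 atm) at B3LYP-D3(BJ)/def2-SVP in the gas phase raises the barrier, counted from the separated molecules, by 11.6 kcal/mol.

Does the handling of the low modes matter? Grimme's treatment yields a barrier in free energy (low modes after Grimme, 1 atm) above the separated molecules at ωB97M-V/def2-TZVP//B3LYP-D3(BJ)/def2-SVP in the gas phase that comes to 34.4 kcal/mol. And the standard state? The harmonic treatment on that footing yields a barrier in free energy (harmonic, 1 M) above the separated molecules at ωB97M-V/def2-TZVP//B3LYP-D3(BJ)/def2-SVP in the gas phase that comes to 32.4 kcal/mol. Both choices at once bring a barrier in free energy (low modes after Grimme, 1 M) above the separated molecules at ωB97M-V/def2-TZVP//B3LYP-D3(BJ)/def2-SVP in the gas phase that comes to 32.5 kcal/mol.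

Where does the step lead? The path ends with a reaction energy in electronic energy between the minima at the two ends of the path at ωB97M-V/def2-TZVP//B3LYP-D3(BJ)/def2-SVP in the gas phase that comes to -53.7 kcal/mol. The geometry level returns a reaction energy in electronic energy between the minima at the two ends of the path at B3LYP-D3(BJ)/def2-SVP in the gas phase that comes to -58.9 kcal/mol. The separate molecules give a reaction energy in electronic energy between the separate, relaxed molecules of the two sides at ωB97M-V/def2-TZVP//B3LYP-D3(BJ)/def2-SVP in the gas phase that comes to -57.0 kcal/mol. The blind forecast of -58.0 kcal/mol for the reaction energy in electronic energy between the separate, relaxed molecules of the two sides at ωB97M-V/def2-TZVP//B3LYP-D3(BJ)/def2-SVP in the gas phase came out 1.0 kcal/mol too low, which counts as a hit.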